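`[H]/N=[C:9]1\CC(C)[CH:6]=[CH:2][N:7]1C`

Take nothing on trust and start with what is drawn. C9 carries an exocyclic imine nitrogen with one hydrogen on it. N7 carries a methyl group and is bonded to both C9 and C2. C6 is doubly bonded to C2 and singly bonded to the ring carbon with the second methyl group, and a methylene links that carbon to C9. The step as drawn is `[H]/N=[C:9]1\CC(C)[CH:6]=[CH:2][N:7]1C>>[H]/N=[C:9]1\CC(C)[CH:6]1/[CH:2]=[N:7]/C`.

Which bonds must change? C9-C6 forms and N7-C9 breaks. N7-C2 rises to a double bond, and C2-C6 drops to a single bond. The six-membered ring of the reactant gives way to a four-membered ring made of C9, the methylene, the methyl-bearing carbon and C6. C6 then carries an imine side chain that ends in the methyl group on N7.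

What might one expect from these structures alone? The forecaster pictured C9 walking from one end of the enamine to the other. It reasoned that C9 would have to leave N7 well before it could reach C6. The forecaster argued that the imine on C9 would support that carbon as N7-C9 loosened, so the breaking phase would lead and the forming phase would follow. It concluded that the path would run in two recognizable stages. The forecaster expected the single transition state in the late part of the path, with the four-membered ring nearly closed. It reasoned that a carbon-nitrogen single bond broken with only partial compensation would govern the height of the barrier.

Now to the calculation. For all that comes, energies are given in electronic energy at B3LYP-D3(BJ)/def2-SVP in the gas phase, unless something else is named, and a barrier is counted from the minimum at the reactant end of the path. By bond order is meant the Wiberg bond order in the IAO basis, by charge the IAO charge.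

Take C9-C6 and N7-C9: where do they stand on the climb? At 25% of the stretch of the path in which the bonds change the electronic energy at B3LYP-D3(BJ)/def2-SVP in the gas phase is 23.0 kcal/mol above the minimum at the reactant end of the path, with C9-C6 at 2.65 Å (bond order 0.00), N7-C9 at 1.43 Å (0.97).

Where does the transition state lie? The transition state comes at 75% of the stretch of the path in which the bonds change. The blind forecast that the transition state would be late does not hold: judged by how far the bond changes have come, the transition state is central.

What do C9-C6 and N7-C9 look like at that point? At 75% of the stretch of the path in which the bonds change the electronic energy at B3LYP-D3(BJ)/def2-SVP in the gas phase is 88.2 kcal/mol above the minimum at the reactant end of the path, with C9-C6 at 2.01 Å (bond order 0.50), N7-C9 at 1.87 Å (0.48). At 75% of that stretch the path is not yet at its end: the energy there lies 57.2 kcal/mol above the minimum at the product end of the path. The calculation finds a 31.0 kcal/mol reaction energy in electronic energy between the minima at the two ends of the path at B3LYP-D3(BJ)/def2-SVP in the gas phase.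

How high is the barrier? The path has a barrier in electronic energy above the minimum at the reactant end of the path at B3LYP-D3(BJ)/def2-SVP in the gas phase that comes to 88.2 kcal/mol. Beside it stands a barrier in electronic energy above the minimum at the reactant end of the path at ωB97M-V/def2-TZVP//B3LYP-D3(BJ)/def2-SVP in the gas phase that comes to 87.8 kcal/mol. On the height, the blind forecast of 42.0 kcal/mol for the barrier in electronic energy above the minimum at the reactant end of the path at B3LYP-D3(BJ)/def2-SVP in the gas phase came out 46.2 kcal/mol too low.

At what point on the stretch is each bond half changed? C9-C6 is half changed at 75% of the stretch of the path in which the bonds change, and N7-C9 is half changed at 72% of that stretch. Concerning the sequence, the blind forecast that N7-C9 would change before C9-C6 along the path stays open: the calculation does not settle it. The forecast that the path would run in two stages does not hold: along the path the bonds change in one stage.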